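The groups that sit on and next to the reacting atoms can be read from the reaction as drawn: `C/[CH:1]=[CH:2]\Cl.C[C:4](=[O:9])[O:7][OH:5]>>C[C@H:1]1[C@@H:2](Cl)[O:5]1.C[C:4]([OH:9])=[O:7]`. The step drawn here, read from left to right, is an epoxidation of an alkene by a peracid (the Prilezhaev reaction). The alkene, `C/[CH:1]=[CH:2]\Cl`, is a chloroalkene of three carbons. C1 bears a methyl group and one hydrogen; C2 bears a chlorine atom and one hydrogen, and the drawn double bond places the methyl group and the chlorine on the same side. The peracid, `C[C:4](=[O:9])[O:7][OH:5]`, is peroxyacetic acid. Its carbon C4 carries a methyl group, a double bond to O9 and a single bond to O7; O7 is joined to O5, and O5 bears H5. O5 is the terminal oxygen of the peroxide link, and it is the atom that passes to the alkene. Between the two sides of the reaction, O5 parts from O7 and from H5: O5-O7 and O5-H5 break. O5 takes up both alkene carbons: C1-O5 and C2-O5 form, and C1-C2 drops to a single bond. H5 passes to the carbonyl oxygen of the peracid, where H5-O9 forms. At the acid carbon the two oxygens trade roles: C4-O9 drops to a single bond and O7-C4 rises to a double bond. The carbon-chlorine bond and the bonds to the two methyl groups are not among those that change. New in `C[C@@H:1]1[O:5][C@@H:2]1Cl` is a three-membered ring of C1, C2 and O5, with C1 bearing the methyl group and C2 the chlorine; the second product, `C[C:4](=[O:7])[OH:9]`, is acetic acid, with the former H5 now on O9. Electronic energies in the gas phase, barriers from the separated molecules; both levels on geometries from B3LYP-D3(BJ)/def2-SVP. Between B3LYP-D3(BJ)/def2-SVP and B3LYP-D3(BJ)/def2-TZVP this step's barrier moves by +1.1 kcal/mol: from 14.6 kcal/mol to 15.7 kcal/mol. Over 149 steps of the class, computed alike, that change has a median of +1.9 kcal/mol; its middle eight tenths run from +0.8 kcal/mol to +3.1 kcal/mol: this step lies inside that span. A next step of this class computed alike: its barrier at B3LYP-D3(BJ)/def2-SVP plus the class's median, give or take 1.2 kcal/mol, is what to expect at B3LYP-D3(BJ)/def2-TZVP: it held in eight of ten or more of these steps. Tried on this step: 16.5 kcal/mol expected, 15.7 kcal/mol found at B3LYP-D3(BJ)/def2-TZVP: off by 0.8 kcal/mol, inside the allowance.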